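In `FC(F)(F)[C:3]#[CH:4].C1CO[BH:1]O1>>FC(F)(F)/[CH:3]=[CH:4]/[B:1]1OCCO1` the bonds to make are C4-B1 and C3-H1, and the bond to break is B1-H1. As drawn, from left to right, this step is a hydroboration of an alkyne by a free monomeric borane, boron and hydrogen adding to one side over four centres. On the left stands the alkyne `[CH:4]#[C:3]C(F)(F)F`: C3 carries a trifluoromethyl group, and C4, the end of the chain, carries one hydrogen atom. Its partner is the cyclic borane `[BH:1]1OCCO1`, a five-membered ring of one boron atom, two oxygen atoms and two methylene carbons. B1 is bonded to both ring oxygens and to H1, and the two methylene carbons link those oxygens to each other. The right side holds one molecule, the alkene `FC(F)(F)/[CH:3]=[CH:4]/[B:1]1OCCO1`. C3 and C4, triple-bonded in the alkyne, are double-bonded here. C3 now bears the trifluoromethyl group and the former H1, which passes to it from B1. C4 bears its own hydrogen atom and the boron ring, attached through B1. As drawn, the trifluoromethyl group and the boron ring lie on opposite sides of the double bond, with H1 and B1 on the same side. One set of geometries, optimised at B3LYP-D3(BJ)/def2-SVP, serves both levels; all energies are electronic energies in the gas phase; reaction energies are differences between the separate, relaxed molecules of the two sides. This step's reaction energy is -60.8 kcal/mol at B3LYP-D3(BJ)/def2-SVP and -57.6 kcal/mol at ωB97M-V/def2-TZVP; that is a shift of +3.2 kcal/mol. For this class (104 counted steps), the median shift is +3.6 kcal/mol, with eight of ten between +2.8 kcal/mol and +4.4 kcal/mol; this step, one of those counted, lies inside that span. For a further step in this class, the estimate of the reaction energy at ωB97M-V/def2-TZVP is the value at B3LYP-D3(BJ)/def2-SVP plus 3.6 kcal/mol, give or take 0.8 kcal/mol, as far as that span reaches from the median; such a margin covers the move from one level to the other and says nothing of the error left at the second. Worked on this step, -60.8 kcal/mol plus 3.6 kcal/mol makes -57.2 kcal/mol; the calculation at ωB97M-V/def2-TZVP has -57.6 kcal/mol; the difference, 0.4 kcal/mol, is inside the margin.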